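`CS[C:7]([O:1][CH2:9][C:5](C(C)C)=[CH2:2])=[S:4]`

The thiocarbonyl carbon C7 of the reactant `[CH2:2]=[C:5]([CH2:9][O:1][C:7](=[S:4])SC)C(C)C` carries a methylthio group, a double bond to S4 and a single bond to O1, and O1 is bonded to the methylene carbon C9. C9 is bonded to C5, which bears an isopropyl group and a double bond to the terminal methylene carbon C2. The product is `C=C(CSC(=O)SC)C(C)C`, and the labelled reaction is `CS[C:7]([O:1][CH2:9][C:5](C(C)C)=[CH2:2])=[S:4]>>CS[C:7](=[O:1])[S:4][CH2:2][C:5](C(C)C)=[CH2:9]`. The step drawn here, read from left to right, is a [3,3] rearrangement of an O-allylic thiono compound to the S-allylic thiolo compound, drawn as one step. S4-C2 forms between the sulfur atom and the terminal methylene carbon, and O1-C9 breaks. C7-O1 rises to a double bond and S4-C7 drops to a single bond. C5-C2 drops to a single bond and C9-C5 rises to a double bond. C7 of the product is a carbonyl carbon with two sulfur atoms on it, S4 and that of the methylthio group. C2 is there a methylene carbon between S4 and C5, and C9 is the terminal methylene carbon. The barriers told here are electronic energies, all at B3LYP-D3(BJ)/def2-SVP; the structures are the gas-phase ones throughout, and a solvent model is laid on them in single-point calculations; as its zero a barrier has the reactant at its lowest located minimum. This step has a barrier of 25.4 kcal/mol in the gas phase and one of 24.2 kcal/mol in a conductor-like polarizable continuum model of toluene, a shift of -1.2 kcal/mol with the change of medium. Across the 367 steps counted in this class, eight of ten shifts lie from -1.3 kcal/mol to -0.3 kcal/mol, around a median of -0.9 kcal/mol; this step is one of the counted; it lies within that span. Should a further step of the class come up, its barrier in the gas phase less 0.9 kcal/mol stands for the one in the conductor-like model of toluene, the margin being 0.6 kcal/mol (so far does the span reach from its median); the margin is as wide as the shift scatters in the class and says nothing of a model's accuracy; the margin of this class is larger than half of its median shift (0.6 kcal/mol against 0.9 kcal/mol): in eight of ten counted steps the barrier shifts the same way, by -1.3 kcal/mol at one end and -0.3 kcal/mol at the other. Worked through for this step, 25.4 kcal/mol less 0.9 kcal/mol equals 24.5 kcal/mol; the calculation in the conductor-like model of toluene gives 24.2 kcal/mol; the gap, 0.3 kcal/mol, lies inside the margin; with nothing taken off the gap would be 1.2 kcal/mol. This step's numbers are for its boat transition state.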